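`[Cl:5][C:1][Cl:7].CCC(=O)[C:6]#[C:8]C(F)(F)F`

Two chlorine atoms, Cl5 and Cl7, sit on the carbene carbon C1, and C6 and C8 are the two carbons of the triple bond, in the reaction `[Cl:5][C:1][Cl:7].CCC(=O)[C:6]#[C:8]C(F)(F)F>>CCC(=O)[C:6]1=[C:8](C(F)(F)F)[C@:1]1([Cl:5])[Cl:7]`. On C6 sits a propanoyl group, that is, a carbonyl carbon that carries an ethyl group, and on C8 sits a trifluoromethyl group. The step drawn here, read from left to right, is an addition of a singlet carbene to an alkyne (a cyclopropene forms).

The carbene `[Cl:5][C:1][Cl:7]` consists of three atoms: C1, Cl5 and Cl7. As drawn, C1 has two bonds, one to each chlorine atom, and carries no formal charge. The alkyne `CCC(=O)[C:6]#[C:8]C(F)(F)F` has no hydrogen on either end of its triple bond: C6 and C8 are bonded to each other, and each bears one group. The two groups differ, so the two ends of the triple bond are distinct atoms. The carbonyl carbon next to C6 is bonded to C6, to the oxygen and to the ethyl group. The carbon of the trifluoromethyl group next to C8 is bonded to C8 and to three fluorine atoms.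

Two bonds form in this step: C1-C6 and C1-C8. Both new bonds end at C1, so C1 is joined to each end of the alkyne's triple bond. No bond breaks as drawn. C6-C8 is drawn as a triple bond in the alkyne and as a double bond in the product `CCC(=O)[C:6]1=[C:8](C(F)(F)F)[C:1]1([Cl:5])[Cl:7]`. That product contains a three-membered ring. Its ring atoms are C1, C6 and C8. In the product C1 has four bonds, to Cl5, Cl7, C6 and C8. The propanoyl group stands on C6 and the trifluoromethyl group on C8 on both sides of the reaction, so the ring double bond carries one of these groups at each end. The carbonyl group and the ethyl group keep their bonds as drawn, and the three fluorine atoms stay on their carbon.

Energies are electronic, at B3LYP-D3(BJ)/def2-SVP in the gas phase, counted from the complex of the two partners; how far a bond has come means the share made of its change in Wiberg bond order between the path's two ends. The barrier comes to 1.1 kcal/mol, the reaction energy to -66.0 kcal/mol. At the saddle point C1-C6 measures 2.81 Å (bond order 0.13) and C1-C8 measures 2.35 Å (bond order 0.17). There the two forming bonds have come 13% of their way on the mean; in its class, 207 steps computed alike, the median is 27% and eight of ten lie between 20% and 36%: this step lies under the lower end of that span. These steps split at their median reaction energy, -55.8 kcal/mol: the more downhill half has its saddle points at a median of 25%, the other half at 32%: in this class the bonds have come less far at the saddle points of the more downhill steps; this step is of the more downhill half. Over 167 classes computed alike the classes' saddle points lie at a median of 26% in the most downhill third of the classes, by their median reaction energies (-107.9 kcal/mol to -35.0 kcal/mol), of 39% in the middle third and of 51% in the third at the uphill end (-7.8 kcal/mol to +38.4 kcal/mol); this step's class, at -55.8 kcal/mol, stands in the first third; for related steps textbooks know this direction, the more downhill the earlier the saddle point, as the Hammond postulate. In this step's class the bonds have come within 9 points of the class's median in eight of ten or more of the steps: so much to allow for on a next step of the class; less far the more downhill that next step is.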